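Bonds to make in `C/[N+:2]([O-:6])=[CH:9]/C#N.FC(F)(F)[C:1]#[CH:4]>>C[N:2]1[O:6][C:1](C(F)(F)F)=[CH:4][C@@H:9]1C#N`: C9-C4 and O6-C1, both new, and nothing as drawn breaks outright. C9-N2 drops to a single bond. C4-C1 is a triple bond on the left and a double bond on the right. N2-O6 is drawn as a single bond on both sides.

As drawn, from left to right, this step is a 1,3-dipolar cycloaddition of a nitrone to an alkyne.

Notes on the nitrone. N2 carries the formal plus charge and a methyl group, and it is double-bonded to C9. O6 hangs on N2 with the formal minus charge and has no other neighbour. C9 has one hydrogen and the cyano group, so the cyano group sits directly on one of the carbons that gets a new bond. On the left, C9 has three neighbours: N2, the cyano carbon and that hydrogen.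

Notes on the alkyne. C1 and C4 are its two carbons. C4 is the terminal end and carries one hydrogen. C1 carries the trifluoromethyl group. Each of these two carbons has two neighbours on the left and three on the right.

Who joins whom: O6 goes to C1, the carbon with the trifluoromethyl group, and C9 goes to C4, the carbon with the hydrogen. Walking round the product: N2, O6, C1, C4, C9, then back to N2, which makes a five-membered ring with one double bond in it, C4-C1. The methyl group stays on N2. The trifluoromethyl group stays on C1, next to O6. The cyano group stays on C9, next to N2. C4 stands between C1 and C9 and keeps its hydrogen. C9 now has four different neighbours (hydrogen, the cyano carbon, N2 and C4), so it is a stereocentre, and the product is drawn with one configuration there. The formal charges on N2 and O6 are gone in the drawn product. Two molecules go in, one comes out, and every atom of both stays in it. At the saddle point, the reacting atoms C9, C4, C1, O6 and N2 form a ring of five atoms.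

Energies are electronic, at B3LYP-D3(BJ)/def2-SVP in the gas phase, counted from the complex of the two partners; how far a bond has come means the share made of its change in Wiberg bond order between the path's two ends. 15.7 kcal/mol up to the saddle point, -40.7 kcal/mol from end to end of the path. The saddle point has C9-C4 at 2.24 Å (bond order 0.32) and O6-C1 at 2.04 Å (bond order 0.34). The 223 steps of its class, computed alike, have a median of 31% for how far the two forming bonds have come at the saddle point, and eight of ten lie between 28% and 33%; here it is 32% on the mean: this step lies at the upper edge of that span, within a point of its end. Cut in two at their median reaction energy, -43.3 kcal/mol, these steps part so: the more downhill half has its saddle points at a median of 29%, the other half at 32%: in this class the bonds have come less far at the saddle points of the more downhill steps; this step is of the less downhill half. Taken class by class, 87 classes computed alike: the classes' saddle points lie at a median of 27% in the third with the most downhill median reaction energies (-107.9 kcal/mol to -31.5 kcal/mol), 39% in the middle third, 51% in the third at the uphill end (-9.5 kcal/mol to +39.7 kcal/mol); this step's class, at -43.3 kcal/mol, belongs to the first third; for related steps textbooks know this direction, the more downhill the earlier the saddle point, as the Hammond postulate. A next step of this step's class has 3 points to allow for around the class's median: eight of ten or more of its steps keep within that; less far the more downhill that next step is.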